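`C/[N:3]=[N+:6](\C)[N-:5]c1cccc(F)c1.Br[C:4]#[CH:1]`

Begin with a ring of five reacting atoms at the saddle point: N3, N6, N5, C1 and C4. Where do these atoms come from? Here is the reaction as drawn: `C/[N:3]=[N+:6](\C)[N-:5]c1cccc(F)c1.Br[C:4]#[CH:1]>>C[N:3]1[N:6](C)[N:5](c2cccc(F)c2)[CH:1]=[C:4]1Br`.

Read the left side with me. In the azimine, N3 is double-bonded to N6, N6 carries the positive charge and N5 the negative one. N3 and N6 each hold a methyl group, and N5 holds a fluorophenyl group. In the alkyne, C4 carries the bromine, C1 carries the hydrogen, and the two share a triple bond. Now compare the right side. What has to change? Two bonds form, N3-C4 and N5-C1. N3-N6 drops to a single bond, and C4-C1 is drawn double in the product. As drawn, from left to right, this step is a 1,3-dipolar cycloaddition of an azimine to an alkyne.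

You now have a step with a saddle point and a minimum on each side. All of these structures were optimised at B3LYP-D3(BJ)/def2-SVP, and every other level you meet today is a single point on those geometries. So what is open? How high is the barrier? How far does its number differ from level to level? You need one convention for all that comes: unless something else is named, an energy here is an electronic energy at B3LYP-D3(BJ)/def2-SVP in the gas phase, and a barrier is counted from the separated molecules.

Let us take the shifts before the barriers. What happens at the level that shares its basis set with the level of the geometries? Set against B3LYP-D3(BJ)/def2-SVP, B3LYP/def2-SVP//B3LYP-D3(BJ)/def2-SVP raises the barrier, counted from the separated molecules, by 9.4 kcal/mol, both in electronic energy in the gas phase. Two levels remain, each with another functional and another basis set. What does the next one do? Set against B3LYP-D3(BJ)/def2-SVP, PBE0-D3(BJ)/def2-TZVP//B3LYP-D3(BJ)/def2-SVP raises the barrier, counted from the separated molecules, by 2.3 kcal/mol, both in electronic energy in the gas phase. And the last one? Set against B3LYP-D3(BJ)/def2-SVP, ωB97M-V/def2-TZVP//B3LYP-D3(BJ)/def2-SVP raises the barrier, counted from the separated molecules, by 3.7 kcal/mol, both in electronic energy in the gas phase.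

Now you can write down the barriers themselves, with the level of the geometries at the head and the other three in the same order as before. For this saddle point, keeping the structures of the saddle point and of the minima on both sides as B3LYP-D3(BJ)/def2-SVP gave them, the barrier in electronic energy above the separated molecules in the gas phase is 11.2 kcal/mol at B3LYP-D3(BJ)/def2-SVP, 20.6 kcal/mol at B3LYP/def2-SVP, 13.5 kcal/mol at PBE0-D3(BJ)/def2-TZVP and 14.9 kcal/mol at ωB97M-V/def2-TZVP.

Turn now to the two ends of the step, the separate reactants and the product. What separates them in energy? The calculation opens with a -61.0 kcal/mol reaction energy in electronic energy between the separate, relaxed molecules of the two sides at B3LYP-D3(BJ)/def2-SVP in the gas phase. Beside it stands a -52.8 kcal/mol reaction energy in electronic energy between the separate, relaxed molecules of the two sides at B3LYP/def2-SVP//B3LYP-D3(BJ)/def2-SVP in the gas phase. Next comes a -62.7 kcal/mol reaction energy in electronic energy between the separate, relaxed molecules of the two sides at PBE0-D3(BJ)/def2-TZVP//B3LYP-D3(BJ)/def2-SVP in the gas phase. The set closes with a -62.3 kcal/mol reaction energy in electronic energy between the separate, relaxed molecules of the two sides at ωB97M-V/def2-TZVP//B3LYP-D3(BJ)/def2-SVP in the gas phase.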